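Question: for the ring contraction of `C[c:2]1o[c:5](=O)[n:8](C)[c:9]1N` to `C[C@@:2]1(/[C:9](N)=[N:8]/C)O[C:5]1=O`, how high is the barrier, and what happens to that number when the level of theory is changed while the geometries stay as they are?

Two bonds change as drawn. C5-C2 forms, and N8-C5 breaks. In the reactant, C5 is the carbonyl carbon of a five-membered ring; it is bonded to the ring oxygen, to the exocyclic oxygen and to N8, which carries a methyl group. C2 carries a methyl group and is bonded to the same ring oxygen and to C9, the carbon that bears the amino group. When C5 leaves N8 and binds to C2, the atoms C2, C5 and the ring oxygen make up a three-membered ring in the product, with the carbonyl oxygen still on C5. The fragment of C9, N8 and the amino group then hangs on C2 as a side chain. In the drawn product N8-C9 rises to a double bond, and C9-C2 drops to a single bond. At the saddle point the reacting atoms C2, C5, N8 and C9 form a ring of four atoms.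

The open questions are these. How high is the climb to this saddle point? How does the product minimum lie relative to the reactant minimum? By how much does each number move from one level to the next?

A convention comes before any energy: barriers are counted from the minimum at the reactant end of the path; unless something else is named they are given in electronic energy, in the gas phase, at B3LYP-D3(BJ)/def2-SVP. For the geometry's own level the calculation gives a barrier of 71.5 kcal/mol in electronic energy above the minimum at the reactant end of the path at B3LYP-D3(BJ)/def2-SVP in the gas phase. For the product side it gives a reaction energy of 40.4 kcal/mol in electronic energy between the minima at the two ends of the path at B3LYP-D3(BJ)/def2-SVP in the gas phase.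

Next comes the same functional with the dispersion term left out, as a single point. Here the calculation gives a barrier of 70.7 kcal/mol in electronic energy above the minimum at the reactant end of the path at B3LYP/def2-SVP//B3LYP-D3(BJ)/def2-SVP in the gas phase. As for the shift, going from B3LYP-D3(BJ)/def2-SVP to B3LYP/def2-SVP//B3LYP-D3(BJ)/def2-SVP, in electronic energy in the gas phase, moves the barrier, counted from the minimum at the reactant end of the path, by 0.8 kcal/mol, which counts as about the same. For the two minima the calculation gives a reaction energy of 40.2 kcal/mol in electronic energy between the minima at the two ends of the path at B3LYP/def2-SVP//B3LYP-D3(BJ)/def2-SVP in the gas phase.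

Then comes the other functional with its own basis set, again as a single point. The calculation gives a barrier of 69.9 kcal/mol in electronic energy above the minimum at the reactant end of the path at ωB97M-V/def2-TZVP//B3LYP-D3(BJ)/def2-SVP in the gas phase. For the two minima it gives a reaction energy of 36.7 kcal/mol in electronic energy between the minima at the two ends of the path at ωB97M-V/def2-TZVP//B3LYP-D3(BJ)/def2-SVP in the gas phase. As for the barrier's shift, going from B3LYP-D3(BJ)/def2-SVP to ωB97M-V/def2-TZVP//B3LYP-D3(BJ)/def2-SVP, in electronic energy in the gas phase, lowers the barrier, counted from the minimum at the reactant end of the path, by 1.5 kcal/mol.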